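`C[c:5]1[n:11][n:2][cH:7][n:9][n:3]1.COC(=O)[CH:6]=[CH2:8]>>COC(=O)[C@@H:6]1[C@:5]2(C)[N:11]=[N:2][C@@H:7]([N:9]=[N:3]2)[CH2:8]1`

`C[c:5]1[n:11][n:2][cH:7][n:9][n:3]1.C[Se][CH:6]=[CH2:8]>>C[Se][C@H:6]1[C@@:5]2(C)[N:11]=[N:2][C@H:7]([N:9]=[N:3]2)[CH2:8]1`

The two reactions shown share their class: either one, taken from left to right as drawn, is a Diels-Alder reaction of an azine with an alkene or allene.

One swap separates the two: the methoxycarbonyl member has a methoxycarbonyl group on C6, and the methylseleno member has a methylseleno group there. Left-hand side, in each member: a methyl-bearing tetrazine, the six-membered ring C5, N11, N2, C7, N9, N3 with its methyl group on C5, plus an alkene with a C6-C8 double bond. Right-hand side: one molecule, a bicycle. C5 and C7 are its bridgeheads, linked by three two-atom bridges: N11-N2, N3-N9 and C6-C8.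

For both members, the new bonds are C5-C6 and C7-C8. C6-C8 drops to a single bond. N3-N9 and N11-N2 rise to double bonds, each now an azo unit in its bridge. C5-N3, C5-N11, N2-C7 and N9-C7 drop to single bonds. The right-hand side keeps a link between every pair of atoms bonded on the left.

The changed group sits directly on C6, an atom whose bonds change. On the left, C6 is an alkene carbon; on the right, it is a saturated bridge carbon bonded to C5. The attachment is through the carbonyl carbon in the methoxycarbonyl member and through selenium in the methylseleno member.

Right-hand side less left-hand side, taken between the separate, relaxed molecules of the two sides: that is either member's reaction energy; neither the kind of energy nor the level changes: each number is an electronic reaction energy at B3LYP-D3(BJ)/def2-SVP; reactants and products keep their gas-phase structures, and the solvent model is applied to these in a single-point calculation; a difference of 1.0 kcal/mol or less is too close to call; above that, the lower reaction energy is the more negative or less positive one.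

In the gas phase, -21.0 kcal/mol is computed as the reaction energy of the methoxycarbonyl member, -22.3 kcal/mol as that of the methylseleno member; the difference comes to 1.3 kcal/mol, and the lower value belongs to the methylseleno member.

The methoxycarbonyl member's reaction energy in a conductor-like polarizable continuum model of acetonitrile amounts to -19.9 kcal/mol, the methylseleno member's to -20.8 kcal/mol; the two differ by 0.9 kcal/mol: too close to call.

Run the methylseleno member's reaction forwards and the methoxycarbonyl member's backwards, on paper: the energy of that exchange is the methylseleno member's reaction energy less the methoxycarbonyl member's.

The step from the gas phase to the conductor-like model of acetonitrile changes the reaction energy of the methoxycarbonyl member by +1.1 kcal/mol and that of the methylseleno member by +1.5 kcal/mol; with its sign, the difference is -1.3 kcal/mol before and -0.9 kcal/mol after the change, 0.4 kcal/mol apart.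

Within the class (319 counted pairs from 277 reactions), a reaction energy shifts by 1.5 kcal/mol in the median, a difference by 0.7 kcal/mol (sizes only); eight in ten differences change by 1.3 kcal/mol at most; for the 233 pairs that can be ranked in the gas phase, the ranking in the conductor-like model of acetonitrile is the same in 207, reversed in none and too close to call in 26; this pair is one of the pairs counted for the class.

If a further pair from the class is to be judged, carry the difference in the gas phase over unchanged; eight times out of ten the difference in the conductor-like model of acetonitrile lies within 1.3 kcal/mol of that; in 207 of the 233 ranked pairs the lower member stays the same; for a single reaction energy the median shift is 1.5 kcal/mol: at least twice a difference's 0.7 kcal/mol; the counts compare one setting with the other and give no verdict on the continuum model.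

This pair's own difference changes by 0.4 kcal/mol between the two settings, within the rule's 1.3 kcal/mol; the ranking that can be given in the gas phase, with the methylseleno member lower, is too close to call in the conductor-like model of acetonitrile.

How often such an estimate holds was counted on some computed cases of the class; for further cases it may hold less often.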